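The forecaster had the drawn structures, the list of bonds that change, and the method to be used. It had no geometry of the saddle point and no energy. The two reactants are `[H]/N=[CH:9]\[O:2]N` and `N[CH:7]=[O:8]`, and the single product is `[H]/N=[CH:9]\[O:8][CH:7](N)[O:2]N`.

Reading the drawings is simple enough. In the reactants O2 is bonded to C9 and carries an amino group, while C7 and O8 make up the carbonyl group of the second molecule. In the product O8 sits between C9 and C7, and O2 is attached to C7. That means O2-C7 forms, C9-O8 forms, and C9-O2 breaks. The carbonyl bond C7-O8 drops to a single bond. The four reacting atoms O2, C7, O8 and C9 make a ring of four at the transition state.

The forecaster reasoned that a four-membered arrangement should give poor overlap for the forming and breaking bonds. It reasoned that giving up the carbonyl double bond would add to the cost. The forecaster thought the amino group on C7 would make O8 a better nucleophile and would steady positive character at C7. It thought the imine nitrogen would do a like service at C9, and that the amino group on O2 should make O2 an easier oxygen to let go. The forecaster judged that the ring and the lost double bond would outweigh these helps, so the climb was expected to be steep. The forecaster argued that trading one double bond for two single carbon-oxygen bonds should leave the two sides close in energy. The forecaster concluded that the transition state would therefore be central, with both new bonds expected to be partly made. It expected C9-O8 to be the tighter of the two new contacts since O8 was thought to be the stronger nucleophile, and it expected O2-C7 to be somewhat more stretched.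

The saddle point and the energies are the RGD1 data set's: electronic energies at B3LYP-D3/TZVP in the gas phase, each side as the set optimised it, each molecule on its own. The set assigned the saddle point to this reaction with a trained classifier and reports no path followed from it at a DFT level. Bond orders (Wiberg, IAO basis) and IAO charges are ours, at B3LYP-D3(BJ)/def2-SVP on the set's geometries.

The geometry of the four-membered ring comes next. The calculation gives 1.83 Å for O2-C7 and 1.81 Å for C9-O8 and 1.93 Å for C9-O2 at the transition state. On the two new contacts: O2-C7 at the transition state, 1.83 Å, and C9-O8, 1.81 Å, are about the same. Their bond orders tell how much bonding is there: the bond order of O2-C7 at the transition state, 0.44, and that of C9-O8, 0.44, are about the same. The bond to the leaving oxygen shows a C9-O2 bond order of 0.37 at the transition state, and the former carbonyl bond shows a C7-O8 bond order of 1.26. On how far each new bond has come: O2-C7 has made 46% of its change in bond order, and C9-O8 has made 42% of its change in bond order. For the bond that breaks, C9-O2 has made 66% of its change in bond order. Over the set, the three forming and breaking bonds have made 51% of their change in bond order on average. The calculation also gives a synchronicity of 0.86 at the transition state.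

The charges around the ring alternate in sign. The calculation puts 0.36 e on C7 at the transition state and -0.50 e on O8. On the other pair it puts 0.25 e on C9 and -0.39 e on O2.

Now the energies. The calculation gives a barrier of 52.4 kcal/mol above the separate reactants. Between the two sides it gives a 3.9 kcal/mol reaction energy. For the way back it gives a reverse barrier above the product that comes to 48.5 kcal/mol.

That leaves the verdicts, item by item. On the height of the climb: the blind forecast of 38.0 kcal/mol for the barrier was 14.4 kcal/mol too low. On the place of the saddle point between the two sides: the blind forecast that the transition state would be central holds: the saddle point is central. On the bond from the leaving oxygen to the former carbonyl carbon: the blind forecast of 1.95 Å for O2-C7 at the transition state was 0.12 Å too long, which counts as a hit. On the bond from the carbonyl oxygen to the imidate carbon: the forecast of 1.85 Å for C9-O8 was 0.04 Å too long, which counts as a hit.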